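The drawing is `FC(F)(F)[C:5]#[CH:6].C[B:9](C)[Br:7]>>C[B:9](C)/[CH:6]=[C:5](/C(F)(F)F)[Br:7]`. C5 carries the trifluoromethyl group, and C6, its neighbour across the triple bond, carries one hydrogen. B9 carries two methyl groups and Br7. Partner A is `[CH:6]#[C:5]C(F)(F)F`, which bears C5 and C6, and partner B is `C[B:9](C)[Br:7]`, which bears Br7 and B9.

The step drawn here, read from left to right, is a haloboration of an alkyne, boron and the halogen adding to one side over four centres.

Comparing the two sides of the drawing gives the bond changes. C6-B9 forms and C5-Br7 forms, while B9-Br7 breaks. C6-C5 is drawn triple on the left and double on the right. Boron thus ends up on the carbon with the hydrogen, and bromine on the carbon with the trifluoromethyl group. Do these changes happen in a single passage, or does something sit between the two ends? Along the path the bonds change in one stage.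

What does the saddle point look like? It has a single imaginary frequency of 320i cm-1. The optimised structure there has 1.82 Å for C6-B9 and 2.66 Å for C5-Br7 and 2.13 Å for B9-Br7 at the transition state. The path ends with C6-B9 measuring 1.57 Å at the product end of the path and C5-Br7 measuring 1.91 Å. The bond that breaks starts out with B9-Br7 measuring 1.95 Å at the reactant end of the path.

Lengths of different bonds are hard to set against each other, and a common measure is needed. By bond order is meant the Wiberg bond order in the IAO basis, by charge the IAO charge, at B3LYP-D3(BJ)/def2-SVP. How far has each bond come on that measure? C6-B9 stands at 49% of its change in bond order at the transition state, C5-Br7 stands at 17% of its change in bond order, and B9-Br7 stands at 36% of its change in bond order.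

Which of the two new bonds has come further? Here, at the transition state, C6-B9 is further along than C5-Br7, because the bond order of C6-B9 at the transition state, 0.48, is larger than that of C5-Br7, 0.17.

Where between the two ends does this structure lie? The three forming and breaking bonds have made 34% of their change in bond order on average at the transition state, and the saddle point is early.

Which way do electrons go between the partners? The frontier orbitals come next. The gap from the HOMO of partner B to the LUMO of partner A at B3LYP-D3(BJ)/def2-SVP, 7.1 eV, is smaller than the gap from the HOMO of partner A to the LUMO of partner B at B3LYP-D3(BJ)/def2-SVP, 7.9 eV. The atoms at the reacting centres add to this: Br7 goes from -0.07 e on Br7 at the reactant end of the path to -0.18 e on Br7 at the transition state, and C5 goes from -0.08 e on C5 at the reactant end of the path to 0.07 e on C5 at the transition state.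

Energies come last, and they need a convention. The setting, unless another is named: electronic energy, ωB97M-V/def2-TZVP//B3LYP-D3(BJ)/def2-SVP, the gas phase, with a barrier measured from the separated molecules.

What does it cost to bend each partner into shape? The electronic distortion energy of partner B at B3LYP-D3(BJ)/def2-SVP in the gas phase, 18.1 kcal/mol, is larger than that of partner A, 11.0 kcal/mol. The partners also attract each other once bent, and the balance is this: the 11.0 kcal/mol of electronic energy to distort partner A, the 18.1 kcal/mol of electronic energy to distort partner B and the electronic interaction energy of -13.1 kcal/mol between them add up to the barrier of 16.0 kcal/mol in electronic energy above the separated molecules at B3LYP-D3(BJ)/def2-SVP in the gas phase.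

How high is the barrier in the home setting? The calculation arrives at an 18.8 kcal/mol barrier at ωB97M-V/def2-TZVP//B3LYP-D3(BJ)/def2-SVP in the gas phase, in electronic energy, above the separated molecules.

Where does the step end? Its far side lies at a reaction energy of -20.3 kcal/mol at ωB97M-V/def2-TZVP//B3LYP-D3(BJ)/def2-SVP in the gas phase, in electronic energy, between the separate, relaxed molecules of the two sides.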